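How high is the barrier of this step, and how much does that number depend on the level of theory?

Let us take it slowly, beginning with the bonds to be made and broken, which can be read off the drawing: `C/[CH:7]=[CH:3]/[CH:5]=[CH:4]/C.C1CC1[C:8](C1CC1)=[S:2]>>C[C@H:7]1[CH:3]=[CH:5][C@@H:4](C)[S:2][C:8]1(C1CC1)C1CC1`. C7-C8 forms and C4-S2 forms, so two new bonds join the two molecules and close a six-membered ring that holds one sulfur atom. No bond breaks as drawn. C8-S2 drops to a single bond. C7-C3 and C5-C4 each drop to a single bond, and C3-C5 rises to a double bond. Each end of the diene, C7 and C4, carries a methyl group, and C8 carries two cyclopropyl rings.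

The step drawn here, read from left to right, is a hetero-Diels-Alder reaction of a diene with a thiocarbonyl compound.

The saddle point and the minima on both sides were optimised at B3LYP-D3(BJ)/def2-SVP. Each other level you meet here is a single point on those geometries. That leaves three questions. How high is the barrier at the level of the geometries? What do the two single-point levels give? How large is the shift at each of them?

What follows is electronic energy at B3LYP-D3(BJ)/def2-SVP in the gas phase, with each barrier counted from the separated molecules, wherever nothing else is named. For the first question, the step has to pass a barrier of 10.5 kcal/mol in electronic energy above the separated molecules at B3LYP-D3(BJ)/def2-SVP in the gas phase. The first single-point level brings a barrier of 16.1 kcal/mol in electronic energy above the separated molecules at M06-2X/def2-TZVP//B3LYP-D3(BJ)/def2-SVP in the gas phase. The second one brings a barrier of 16.2 kcal/mol in electronic energy above the separated molecules at ωB97M-V/def2-TZVP//B3LYP-D3(BJ)/def2-SVP in the gas phase.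

Now for the two ends of the step, the reactants `C/C=C/C=C/C` and `S=C(C1CC1)C1CC1` and the product `C[C@@H]1C=C[C@H](C)C(C2CC2)(C2CC2)S1`. The calculation arrives at a reaction energy that comes to -22.1 kcal/mol in electronic energy between the separate, relaxed molecules of the two sides at B3LYP-D3(BJ)/def2-SVP in the gas phase. Next in line stands a reaction energy that comes to -24.3 kcal/mol in electronic energy between the separate, relaxed molecules of the two sides at M06-2X/def2-TZVP//B3LYP-D3(BJ)/def2-SVP in the gas phase. The remaining level yields a reaction energy that comes to -27.5 kcal/mol in electronic energy between the separate, relaxed molecules of the two sides at ωB97M-V/def2-TZVP//B3LYP-D3(BJ)/def2-SVP in the gas phase.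

That brings us back to the barrier and to your last question, taking the levels in the same order. From B3LYP-D3(BJ)/def2-SVP to M06-2X/def2-TZVP//B3LYP-D3(BJ)/def2-SVP the barrier, counted from the separated molecules, rises by 5.6 kcal/mol; both barriers are in electronic energy in the gas phase. For the remaining level, from B3LYP-D3(BJ)/def2-SVP to ωB97M-V/def2-TZVP//B3LYP-D3(BJ)/def2-SVP the barrier, counted from the separated molecules, rises by 5.7 kcal/mol; both barriers are in electronic energy in the gas phase.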